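What the forecaster could see was the drawn reaction and the list of bonds that change; what it could not see was any number from the calculation. The reaction as drawn is `Fc1ccc([C:6]2=[C:9](Cl)[C:5](=[O:8])[C:1](=[O:10])[O:7]2)cc1>>[O+:10]#[C-:1].Fc1ccc([C:6](=[O:7])[C:9](Cl)=[C:5]=[O:8])cc1`. As drawn, from left to right, this step is a loss of carbon monoxide from a furan-2,3-dione to an alpha-oxoketene.

Read the left side of the drawing. The ring has five atoms: C1, C5, C9, C6 and O7. C1 carries the carbonyl oxygen O10, C5 carries the carbonyl oxygen O8, C9 carries the chlorine and C6 carries the fluorophenyl ring. A double bond joins C6 and C9. On the right side C1 and O10 have left as carbon monoxide. The open chain keeps a ketone at C6 and O7 and a ketene at C9, C5 and O8. Two bonds break, O7-C1 and C1-C5. O7-C6 rises to a double bond, C5-C9 rises to a double bond, C1-O10 rises to a triple bond, and C9-C6 drops to a single bond.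

From these structures the forecaster reasoned that the two breaking bonds would be unequal. The forecaster reasoned that C1-C5 would be the weak one because it linked two carbonyl carbons. It expected a push of electrons from O7 through C6 and C9 toward C5 to assist that cleavage. The forecaster thought O7-C1 would resist because the lone pair of O7 gave it partial double character. It expected that bond to give way only once C1-C5 was largely gone. It therefore expected C1-C5 to be stretched a long way at the transition state and O7-C1 to be lengthened only moderately. The forecaster expected the chlorine on C9 and the aryl group on C6 to help the barrier somewhat. It also reasoned that this ring should still resist losing carbon monoxide. The forecaster pictured one bond nearly broken and the other only partly broken, with the product pi system partly formed. It concluded that the transition state would be central.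

Now the computed path, beginning with the carbon-carbon bond that goes. The calculation has C1-C5 measuring 1.55 Å at the reactant end of the path and then C1-C5 measuring 2.15 Å at the transition state. The forecast of 2.05 Å for C1-C5 was 0.10 Å too short, which counts as a hit. The bond from the ring oxygen to the departing carbon comes next, with O7-C1 measuring 1.39 Å at the reactant end of the path and then O7-C1 measuring 2.16 Å at the transition state. The forecast of 1.70 Å for O7-C1 was 0.46 Å too short.

The next question is how much of each bond is left at that point. For this, charges are IAO charges and bond orders are Wiberg bond orders in the IAO basis, at B3LYP-D3(BJ)/def2-SVP. The bond order of O7-C1 at the transition state, 0.19, is smaller than that of C1-C5, 0.30. Around the opening ring, the calculation has a bond order of 1.61 for O7-C6 at the transition state, a bond order of 1.44 for C5-C9 and a bond order of 1.14 for C9-C6. In the two carbonyl groups it has a bond order of 2.43 for C1-O10 and a bond order of 1.99 for C5-O8.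

Charges come next, each read at both ends of that stretch of path. The computed structures place a charge of 0.47 e on C1 at the reactant end of the path and then a charge of 0.26 e on C1 at the transition state. Its neighbour in the ring has a charge of 0.29 e on C5 at the reactant end of the path and then a charge of 0.43 e on C5 at the transition state. The ring oxygen has a charge of -0.32 e on O7 at the reactant end of the path and then a charge of -0.42 e on O7 at the transition state.

How far has the breaking gone? O7-C1 has made 82% of its change in bond order, and C1-C5 has made 66% of its change in bond order. The forecaster's expectation that C1-C5 would break ahead of O7-C1 does not hold. The two breaking bonds have made 74% of their change in bond order on average. The blind forecast that the transition state would be central does not hold: this is a late transition state. The path has a single stage, and along the path C1-C5 lags behind O7-C1.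

That leaves the energy. Barriers are counted from the reactant at its lowest located minimum; unless something else is named they are given in enthalpy, in the gas phase, at ωB97M-V/def2-TZVP//B3LYP-D3(BJ)/def2-SVP. For the whole change the calculation has a 17.9 kcal/mol reaction energy in enthalpy between the separate, relaxed molecules of the two sides at ωB97M-V/def2-TZVP//B3LYP-D3(BJ)/def2-SVP in the gas phase. The climb itself is a barrier in enthalpy above the reactant at its lowest located minimum at ωB97M-V/def2-TZVP//B3LYP-D3(BJ)/def2-SVP in the gas phase that comes to 30.8 kcal/mol. The blind forecast of 30.0 kcal/mol for the barrier in enthalpy above the reactant at its lowest located minimum at ωB97M-V/def2-TZVP//B3LYP-D3(BJ)/def2-SVP in the gas phase was 0.8 kcal/mol too low, which counts as a hit.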